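`CC(C)/[CH:2]=[S+:1]/[O-:8].FC(F)(F)[CH:4]=[CH2:9]>>CC(C)[C@@H:2]1[S:1][O:8][CH2:9][C@H:4]1C(F)(F)F`

`CC(C)/[CH:2]=[S+:1]/[O-:8].O=C[CH:4]=[CH2:9]>>CC(C)[C@H:2]1[S:1][O:8][CH2:9][C@@H:4]1C=O`

As drawn, from left to right, either reaction is a 1,3-dipolar cycloaddition of a sulfine (a thiocarbonyl oxide) to an alkene.

The sulfine `CC(C)/[CH:2]=[S+:1]/[O-:8]` is common to both reactions: C2 carries an isopropyl group and one hydrogen and is doubly bonded to S1, which bears a formal positive charge, and S1 is singly bonded to O8, which bears a formal negative charge. The bond changes are also common to the two. C2-C4 forms and O8-C9 forms, joining the ends of the sulfine's three-atom chain to the two alkene carbons. C2-S1 drops to a single bond, C4-C9 drops to a single bond, and no bond breaks as drawn. The partner is where the two reactions part. In the trifluoromethyl member it is the alkene `[CH2:9]=[CH:4]C(F)(F)F`, and in the formyl member the unsaturated aldehyde `[CH2:9]=[CH:4]C=O`. In each, C9 is a terminal methylene carbon, and C4 carries one hydrogen and the group that is changed, trifluoromethyl in the one and formyl in the other. That group sits directly on C4, an atom of the new bond C2-C4. The products `CC(C)[C@@H:2]1[S:1][O:8][CH2:9][C@H:4]1C(F)(F)F` and `CC(C)[C@H:2]1[S:1][O:8][CH2:9][C@@H:4]1C=O` are uncharged saturated five-membered rings of C2, S1, O8, C9 and C4, with the isopropyl group on C2 and the changed group on the neighbouring C4.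

Which barrier is the lower is said only for gaps over 1.0 kcal/mol; both media use one set of geometries, optimised in the gas phase; for either member a barrier is the height above the separated molecules; every barrier below is an electronic energy at B3LYP-D3(BJ)/def2-SVP. The trifluoromethyl member's barrier stands at 6.9 kcal/mol and the formyl member's at 4.2 kcal/mol in the gas phase; between the two lies a gap of 2.7 kcal/mol, the formyl member being the lower. In a conductor-like polarizable continuum model of acetonitrile, the trifluoromethyl member has a barrier of 9.8 kcal/mol and the formyl member one of 7.2 kcal/mol, a gap of 2.6 kcal/mol with the formyl member as the lower. The barriers move by +2.9 kcal/mol for the trifluoromethyl member and by +3.0 kcal/mol for the formyl member between the gas phase and the conductor-like model of acetonitrile; the gap between the two, counted as the formyl member's barrier less the trifluoromethyl member's, changes from -2.7 kcal/mol to -2.6 kcal/mol, by 0.1 kcal/mol. Across 436 counted pairs of 356 reactions in this class, barriers move by 2.2 kcal/mol in the median, gaps by 0.7 kcal/mol, each taken without its sign; in eight of ten pairs the gap moves by 1.1 kcal/mol at most; of the 297 pairs whose gap is called in the gas phase, the order in the conductor-like model of acetonitrile is the same in 252, the reverse in none and too close to call in 45; the count takes in this pair too. Where a further pair of the class comes in, the gap in the conductor-like model of acetonitrile is estimated as the gap in the gas phase, plus or minus 1.1 kcal/mol in eight cases of ten; a barrier by itself moves by 2.2 kcal/mol in the median, at least twice as far as a gap (0.7 kcal/mol); these numbers leave aside how near the continuum model comes to the truth. For this pair the gap's move is 0.1 kcal/mol: within the 1.1 kcal/mol that covers eight cases of ten; and the order stands: the lower barrier is the formyl member's in the gas phase and in the conductor-like model of acetonitrile.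

How often such an estimate holds was counted on some computed cases of the class; for further cases it may hold less often.

Oxidised sulfur needs a larger basis than def2-SVP. Outside that comparison, on the same geometries, the more reliable ωB97M-V/def2-TZVP gives gas-phase barriers of 19.0 kcal/mol for the trifluoromethyl member and 16.1 kcal/mol for the formyl member.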